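I start with what is drawn. The reactant is `N/[CH:5]=[CH:8]/[CH:4]=[O:6]`. An amino group sits on C5. C5 is doubly bonded to C8. C8 is singly bonded to C4, and C4 is the aldehyde carbon, doubly bonded to O6. So I have a chain of four reacting atoms, with the amino nitrogen hanging on one terminus and oxygen as the other terminus.

The product is `N[CH:5]1[O:6][CH:4]=[CH:8]1`. The chain has become a ring of four atoms. C5-O6 forms. C5-C8 drops to a single bond. C4-C8 rises to a double bond. C4-O6 drops to a single bond. The amino group now stands on a ring carbon that also carries the ring oxygen. Nothing is cleaved outright. One new bond, three bonds that shift in order.

What would one expect from the structures alone? The forecaster reasoned that the amino group feeds electron density through the chain toward the carbonyl oxygen, so that the reactant should be a stabilised, delocalised system. It reasoned that this delocalisation would be given up in the small ring, and that the closure should therefore cost energy overall. From that the forecaster concluded that the transition state would look like the product. The forecaster argued that bond formation and the shift of the double bonds should be coupled, so that everything would happen in a single pass. The forecaster expected a high barrier for the same reasons.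

Now I walk the path. I need conventions before I quote anything. On energies: unless something else is named, an energy here is an electronic energy at B3LYP-D3(BJ)/def2-SVP in the gas phase, and a barrier is counted from the minimum at the reactant end of the path. On bonds: charges are IAO charges and bond orders are Wiberg bond orders in the IAO basis.

I watch the gap between the two termini, C5 and O6. The calculation gives a point near the start of the stretch: 24% into the stretch of the path in which the bonds change, the electronic energy at B3LYP-D3(BJ)/def2-SVP in the gas phase stands at 35.1 kcal/mol above the minimum at the reactant end of the path; C5-O6 is 2.18 Å long (bond order 0.20).

Next I want the top of the profile. Where is it? The calculation says that the transition state lies at 56% of the stretch of the path in which the bonds change. On its position: the blind forecast that the transition state would be late does not hold: judged by how far the bond changes have come, the transition state is central.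

How high is that top? The calculation gives a 38.9 kcal/mol barrier in electronic energy above the minimum at the reactant end of the path at B3LYP-D3(BJ)/def2-SVP in the gas phase. Beside it, on the same geometry, stands a 35.7 kcal/mol barrier in electronic energy above the minimum at the reactant end of the path at ωB97M-V/def2-TZVP//B3LYP-D3(BJ)/def2-SVP in the gas phase. On the height: the blind forecast of 40.0 kcal/mol for the barrier in electronic energy above the minimum at the reactant end of the path at B3LYP-D3(BJ)/def2-SVP in the gas phase came out 1.1 kcal/mol too high, which counts as a hit.

I move past the summit and look at the same contact again, on the product side. There the calculation shows this: 76% into the stretch of the path in which the bonds change, the electronic energy at B3LYP-D3(BJ)/def2-SVP in the gas phase stands at 37.7 kcal/mol above the minimum at the reactant end of the path; C5-O6 is 1.77 Å long (bond order 0.59).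

One question is left. Does the profile show anything besides this one summit? On the shape of the path: the blind forecast that the path would run in one stage holds: the path runs in one stage.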